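The reaction as drawn, `COC(=O)[C:8]#[N+:7][N-:2]C.CCC[C:9]#[N:1]>>CCC[c:9]1[n:2](C)[n:7][c:8](C(=O)OC)[n:1]1`, has a methyl ester group on one end of a three-atom chain, a methyl group on the other end of that chain, and a propyl group on the carbon of the second reactant. The step drawn here, read from left to right, is a 1,3-dipolar cycloaddition of a nitrile imine to a nitrile. In the nitrile imine the chain runs from C8 through N7 to N2: C8 is the ester-bearing carbon and is joined to N7 by a triple bond, N7 carries a formal positive charge, and N2, the methylated nitrogen, carries a formal negative charge. In the nitrile, C9 is joined to N1 by a triple bond. The two atoms of that triple bond add across the ends of the chain: C8-N1 forms between the ester-bearing carbon and the nitrile nitrogen, and N2-C9 forms between the methylated nitrogen and the nitrile carbon. C8-N7 and N1-C9 are drawn as triple bonds on the left and as ring bonds on the right. The product is a five-membered ring of two carbons and three nitrogens with no formal charges, in which C8 bears the ester group, N2 the methyl group and C9 the propyl group. Both barriers count from the separated molecules, at B3LYP-D3(BJ)/def2-SVP in the gas phase, with geometries and harmonic frequencies of that level; in this class two molecules meet at the saddle point. The energy that vibrations keep at absolute zero, the zero-point energy, differs between starting point and saddle point: that difference is added to the electronic barrier. For this step the calculation gives 5.0 kcal/mol in electronic energy and 5.3 kcal/mol with zero-point energy: its correction is +0.3 kcal/mol. In the 39 steps counted for this class the median correction is +0.8 kcal/mol, four in five from +0.5 kcal/mol to +1.3 kcal/mol; this step's correction lies under that range. To estimate a further step of this class, add 0.8 kcal/mol to its electronic barrier and expect to be within 0.5 kcal/mol, as for at least four in five counted steps. Here: 5.8 kcal/mol by the sum, 5.3 kcal/mol by the calculation: 0.5 kcal/mol apart, inside the margin; the margin is the longer of that range's two sides from the median, so a step beyond the end nearer the median can still lie inside it.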